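The forecaster saw the drawn structures and the list of bonds that change. What it could not see was any number from the calculation. The reaction as drawn is `CC(C)C[C:3]1=[CH:7][CH2:8]N(C)[CH2:9]1>>CC(C)C[c:3]1[cH:7][cH:8]n(C)[cH:9]1.[H][H]`.

The starting material `CC(C)C[C:3]1=[CH:7][CH2:8]N(C)[CH2:9]1` is a five-membered ring with one nitrogen, and that nitrogen carries a methyl group. C3 and C7 share the ring double bond, and C3 also bears the isobutyl group. C8 and C9 flank the nitrogen; C8 holds H8 and C9 holds H9. As drawn, from left to right, this step is a loss of dihydrogen from a five-membered ring (a 1,4-elimination across the ring). H8-C8 and C9-H9 break, H8-H9 forms, and the ring ends up as `CC(C)C[c:3]1[cH:7][cH:8]n(C)[cH:9]1` beside `[H][H]`. In that ring C8-C7 rises to a double bond, C3-C9 rises to a double bond, and C7-C3 drops to a single bond.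

The forecaster reasoned that all of this would run as one cyclic shift of electrons. It argued that forming a pyrrole ring and a hydrogen molecule should bring a large gain. The forecaster thought the price would lie in the geometry, since the two hydrogens would have to come close to each other while each was still partly attached to carbon. It expected the barrier to be set by that price. The two carbon-hydrogen bonds should be clearly stretched at the top of the climb. The new bond between the hydrogens should stand close to its final length and still be elongated. The forecaster concluded that the symmetric bond changes would put the transition state near the middle of the path.

Now the calculation. Barriers are counted from the reactant at its lowest located minimum; unless something else is named they are given in electronic energy with zero-point energy, in the gas phase, at ωB97M-V/def2-TZVP//B3LYP-D3(BJ)/def2-SVP. The balance of the step comes to a -0.3 kcal/mol reaction energy in electronic energy with zero-point energy between the separate, relaxed molecules of the two sides at ωB97M-V/def2-TZVP//B3LYP-D3(BJ)/def2-SVP in the gas phase. At this level and on this measure, the balance is less favourable than the large gain the forecaster expected. For the climb the calculation gives a barrier of 43.5 kcal/mol in electronic energy with zero-point energy above the reactant at its lowest located minimum at ωB97M-V/def2-TZVP//B3LYP-D3(BJ)/def2-SVP in the gas phase. The blind forecast of 41.0 kcal/mol for the barrier in electronic energy with zero-point energy above the reactant at its lowest located minimum at ωB97M-V/def2-TZVP//B3LYP-D3(BJ)/def2-SVP in the gas phase came out 2.5 kcal/mol too low.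

The structure at the top carries a single imaginary frequency of 1620i cm-1, and the path has a single stage. Look at what moves: H8-H9 makes up 59% of the stretching of the three forming and breaking bonds in the imaginary mode, while H8-C8 makes up 21% of the stretching of the three forming and breaking bonds in the imaginary mode and C9-H9 makes up 20% of the stretching of the three forming and breaking bonds in the imaginary mode.

Next, the hydrogens themselves. The free hydrogen molecule has H8-H9 measuring 0.76 Å at the product end of the path. The pair still attached to the ring shows H8-H9 measuring 1.12 Å at the transition state. The forecast of 0.98 Å for H8-H9 came out 0.14 Å too short.

On the carbon side, the bond on C9 opens with C9-H9 measuring 1.12 Å at the reactant end of the path and arrives at C9-H9 measuring 1.50 Å at the transition state. The forecast of 1.45 Å for C9-H9 came out 0.05 Å too short, which counts as a hit. Its partner on C8 opens with H8-C8 measuring 1.12 Å at the reactant end of the path and arrives at H8-C8 measuring 1.51 Å at the transition state. Along the path H8-C8 and C9-H9 change together.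

By bond order is meant the Wiberg bond order in the IAO basis, by charge the IAO charge, at B3LYP-D3(BJ)/def2-SVP. The hydrogen leaving C8 carries a charge of 0.09 e on H8 at the reactant end of the path and a charge of -0.03 e on H8 at the transition state. The hydrogen leaving C9 carries a charge of 0.09 e on H9 at the reactant end of the path and a charge of -0.03 e on H9 at the transition state. C8 itself has a charge of -0.13 e on C8 at the reactant end of the path and a charge of -0.09 e on C8 at the transition state.

Bond orders come next, and the calculation finds H8-H9 with a bond order of 0.39, H8-C8 with a bond order of 0.48 and C9-H9 with a bond order of 0.48. The ring bonds show C8-C7 with a bond order of 1.21, C3-C9 with a bond order of 1.19 and C7-C3 with a bond order of 1.63.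

How far has each of the three reacting bonds come? H8-H9 stands at 39% of its change in bond order. H8-C8 stands at 48% of its change in bond order, and C9-H9 stands at 48% of its change in bond order. H8-C8 and C9-H9 are about equally far along at the transition state. The three forming and breaking bonds have made 45% of their change in bond order on average at the transition state. The blind forecast that the transition state would be central holds: this is a central transition state.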